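In the reaction `C=[CH:8][NH2:5].N/[CH:9]=[CH:4]\O>>C=[CH:8][C@@H:9](N)[C@@H:4](O)[NH2:5]`, the vinylamine carries its amino group, N5, on C8, and C8 is doubly bonded to a methylene end. The other molecule, an enol, has a C4-C9 double bond with a hydroxyl group on C4 and an amino group on C9, the two groups drawn cis. C8, C4 and C9 each carry one hydrogen, and N5 carries two. A carbon-carbon bond forms, a carbon-nitrogen bond forms, a carbon-nitrogen bond breaks and a carbon-carbon double bond becomes a single bond: this step and the other members of its class, steps that start from two molecules, taken from a public data set and computed anew, share this pattern of bonds. For the class it counts which bonds change and which of them share an atom, nothing else in the molecules; no member has more than 10 non-hydrogen atoms.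

Which bonds change between the labelled atoms? C9-C8 forms and joins the two molecules through carbon. C4-N5 forms as well, and N5-C8 breaks, which moves the amino nitrogen from C8 onto C4. C4-C9 drops to a single bond.

Which atoms take part at the saddle point? C8, C9, C4 and N5 make up a ring of four atoms at the transition state.

What is new in the product? It is one open chain. C9 now bears a vinyl group, built on C8, along with its amino group and a hydrogen. C4 bears the hydroxyl group, the N5 amino group and a hydrogen. C9 and C4 are both drawn as stereocentres.

Electronic energies in the gas phase, barriers from the separated molecules; both levels on geometries from B3LYP-D3(BJ)/def2-SVP. From M06-2X/def2-TZVP to ωB97M-V/def2-TZVP this step's barrier goes from 58.8 kcal/mol to 57.8 kcal/mol: by -1.0 kcal/mol. For that change the class's median is -0.9 kcal/mol over 217 steps computed alike; eight of ten lie between -2.0 kcal/mol and +0.2 kcal/mol; this step lies inside that span. The class's median move, -0.9 kcal/mol, is smaller than the allowance, so it is the allowance that counts; for a next step computed alike expect the barrier at ωB97M-V/def2-TZVP within 1.1 kcal/mol of its barrier at M06-2X/def2-TZVP plus the class's median: in the class itself that held for eight of ten or more of the steps. Two distances for this step: 1.0 kcal/mol between its barriers at M06-2X/def2-TZVP and at ωB97M-V/def2-TZVP as they stand, 0.1 kcal/mol once the median is added (57.9 kcal/mol): the latter is within the allowance. The 217 steps counted include this step.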